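`[CH:5]#[N+:3][NH-:1].C[C:2](C)=[CH:7]C1CCC1`

Two bonds have to be made in this case, and none is drawn as broken outright. C5 and N1 of `[CH:5]#[N+:3][NH-:1]` each have to take up one carbon of the double bond C2-C7 in `C[C:2](C)=[CH:7]C1CCC1`. Before you go on, read off what each atom brings. C2 carries the two methyl groups. C7 carries one hydrogen and the cyclobutyl ring. C5 carries one hydrogen, N1 carries one hydrogen and a negative formal charge, and N3, bonded to both of them, has the positive formal charge.

Which carbon goes to which end? The drawing leaves that open, so there is a fork. On the methyl-bearing carbon at carbon path, C5 bonds to C2 and N1 bonds to C7: `[CH:5]#[N+:3][NH-:1].C[C:2](C)=[CH:7]C1CCC1>>C[C:2]1(C)[CH:5]=[N:3][NH:1][C@@H:7]1C1CCC1`. On the methyl-bearing carbon at nitrogen path, C5 bonds to C7 and N1 bonds to C2: `[CH:5]#[N+:3][NH-:1].C[C:2](C)=[CH:7]C1CCC1>>C[C:2]1(C)[NH:1][N:3]=[CH:5][C@@H:7]1C1CCC1`.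

Now count the atoms in either product, `C[C:2]1(C)[CH:5]=[N:3][NH:1][C@@H:7]1C1CCC1` or `C[C:2]1(C)[NH:1][N:3]=[CH:5][C@@H:7]1C1CCC1`. C2, C7, C5, N3 and N1 make a ring of five atoms. In both products C2-C7 drops to a single bond. C5-N3 is drawn triple on the left of the arrow and double on the right. The hydrogens on C5 and N1 stay where they are.

So what do you want to know? How long are the forming bonds at each transition state? How high is each barrier? And can the calculation separate the two paths at all?

Follow the methyl-bearing carbon at carbon path up to its saddle point, where the reacting atoms form a ring of five atoms. The optimised structure has lengths of 2.27 Å for C5-C2 and 2.47 Å for N1-C7 at the transition state of the methyl-bearing carbon at carbon path. Now take the other pairing, where C5 meets C7 and N1 meets C2. The reacting atoms again form a ring of five atoms, and this saddle point shows lengths of 2.29 Å for C5-C7 and 2.47 Å for N1-C2 at the transition state of the methyl-bearing carbon at nitrogen path.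

How high is the climb to each of these two structures? One convention comes in here: here the level is ωB97M-V/def2-TZVP//B3LYP-D3(BJ)/def2-SVP in the gas phase, energies are told in electronic energy and a barrier is measured from the separated molecules, save where something else is named. From the calculation, the barrier in electronic energy above the separated molecules at ωB97M-V/def2-TZVP//B3LYP-D3(BJ)/def2-SVP in the gas phase on the methyl-bearing carbon at nitrogen path, 9.6 kcal/mol, and that on the methyl-bearing carbon at carbon path, 10.3 kcal/mol, are about the same. What is the gap between them? In the computed energies, the barrier in electronic energy above the separated molecules at ωB97M-V/def2-TZVP//B3LYP-D3(BJ)/def2-SVP in the gas phase of the methyl-bearing carbon at carbon path and that of the methyl-bearing carbon at nitrogen path lie 0.7 kcal/mol apart, which counts as about the same. Can you give a verdict between the two? For the calculation, the methyl-bearing carbon at nitrogen path and the methyl-bearing carbon at carbon path lie too close to name a winner.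

Next, what sets the two transition states apart? You need one term for this: by bond order is meant the Wiberg bond order in the IAO basis, at B3LYP-D3(BJ)/def2-SVP. How far have the bonds come at these saddle points? As for the position on the path, the transition state is early in both paths. Set side by side, the two paths are about the same in the mean share of their change in bond order that the two forming bonds have made and the synchronicity, all at the transition state.

What about the two ends of the arrows? Compare the two product rings and you find the same atoms in a different order: C2 stands next to C5 in one ring and next to N1 in the other. For the overall change, the reaction energy in electronic energy between the separate, relaxed molecules of the two sides at ωB97M-V/def2-TZVP//B3LYP-D3(BJ)/def2-SVP in the gas phase on the methyl-bearing carbon at nitrogen path, -68.8 kcal/mol, and that on the methyl-bearing carbon at carbon path, -68.0 kcal/mol, are about the same.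

A final question for you: what do the barriers look like at the level of the geometries themselves? Here the barrier in electronic energy above the separated molecules at B3LYP-D3(BJ)/def2-SVP in the gas phase on the methyl-bearing carbon at nitrogen path, 6.0 kcal/mol, and that on the methyl-bearing carbon at carbon path, 6.9 kcal/mol, are about the same.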